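Between the two sides of `C#[C:7][C:4](=O)O.C[CH:3]=[CH2:1]>>C#[C:7][CH:3](C)[CH2:1][C:4](=O)O`, C3-C7 forms, C1-C4 forms and C4-C7 breaks. Steps of two public data sets, computed anew, with the same pattern of forming, breaking and order-changing bonds between the same elements make up its class. The acid `C#[C:7][C:4](=O)O` is propiolic acid, a chain of three carbons: the terminal alkyne carbon with its hydrogen, the inner alkyne carbon C7, and the carboxylic acid carbon C4. C7 carries no hydrogen; its substituents are the triple bond and C4. C4 bears a carbonyl oxygen and a hydroxyl group beside C7. The bond that breaks is therefore the single bond joining the carboxylic acid group to the alkyne. The alkene `[CH2:1]=[CH:3]C` is propene. Its double bond joins C1, a methylene end with two hydrogens, to C3, which bears one hydrogen and a methyl group. C3-C1 drops to a single bond. The carboxylic acid group passes to the methylene end C1, and the alkynyl unit passes to C3, the alkene carbon with the methyl group. The triple bond and the hydroxyl group are drawn unchanged on both sides, no hydrogen changes its carbon, and every atom of the two reactants reappears in the one product. At the saddle point, the reacting atoms C1, C3, C4 and C7 make up a ring of four atoms. In the product `C#[C:7][CH:3](C)[CH2:1][C:4](=O)O`, C3-C7 and C1-C4 are the new bonds: C3 now bears the ethynyl group, the methyl group, C1 and one hydrogen, and C1 is a methylene carbon between C3 and C4, whose carboxylic acid group is intact. Gas phase, electronic energies, barriers from the separated molecules; the geometries come from B3LYP-D3(BJ)/def2-SVP. Between M06-2X/def2-TZVP and ωB97M-V/def2-TZVP this step's barrier moves by -0.4 kcal/mol: from 70.8 kcal/mol to 70.4 kcal/mol. For that change the class's median is +0.1 kcal/mol over 189 steps computed alike; eight of ten lie between -1.0 kcal/mol and +1.5 kcal/mol; this step lies inside that span. The class's median move, +0.1 kcal/mol, is small: what counts on a next step of this class computed alike is the allowance: the barrier at M06-2X/def2-TZVP with the median added came within 1.4 kcal/mol of the barrier at ωB97M-V/def2-TZVP in eight of ten or more of these steps. This step's own sum, 70.9 kcal/mol, misses its barrier at ωB97M-V/def2-TZVP by 0.5 kcal/mol: within the allowance; taken as it is, the barrier at M06-2X/def2-TZVP misses that at ωB97M-V/def2-TZVP by 0.4 kcal/mol; this step is itself among the 189 steps counted.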